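Trust nothing that is not drawn. At the reactant end of the path stand two molecules, the sulfine `CC(C)/C=[S+]/[O-]` and the alkene `C/C=C\c1ccoc1`, and every bond in them is still the bond of the drawing. The whole step, with labels on the reacting atoms, is `CC(C)/[CH:5]=[S+:6]/[O-:1].C/[CH:3]=[CH:2]\c1ccoc1>>CC(C)[C@@H:5]1[S:6][O:1][C@@H:2](c2ccoc2)[C@H:3]1C`. The step drawn here, read from left to right, is a 1,3-dipolar cycloaddition of a sulfine (a thiocarbonyl oxide) to an alkene.

Take the sulfine atom by atom. C5 bears a hydrogen and the isopropyl group and is double-bonded to S6. S6 carries a formal positive charge and is bonded to O1, which carries a formal negative charge. The chain C5, S6, O1 therefore has three atoms and two ends, C5 and O1. Now the alkene. C3 bears a hydrogen and a methyl group, C2 bears a hydrogen and a furan ring, and a double bond joins C3 to C2.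

In the drawn product C5 is bonded to C3 and O1 to C2, so the atoms C5, S6, O1, C2 and C3 close a five-membered ring. Two bonds form: C5-C3 and O1-C2. C5-S6 drops to a single bond. C3-C2 drops to a single bond. S6-O1 is drawn single on both sides. The isopropyl group stays on C5, the methyl group on C3 and the furan ring on C2. What the drawing leaves open is the timing of these changes and their cost.

What follows is electronic energy at B3LYP-D3(BJ)/def2-SVP in the gas phase wherever nothing else is named, with each barrier counted from the complex of the two partners. The transition state computed for this step is the exo one; the endo one lies lower in energy. Charges are IAO charges and bond orders are Wiberg bond orders in the IAO basis.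

How long are C5-C3 and O1-C2 partway up the climb, and what order do they carry? At 26% of the stretch of the path in which the bonds change the electronic energy at B3LYP-D3(BJ)/def2-SVP in the gas phase is 14.7 kcal/mol above the complex of the two partners, with C5-C3 at 2.35 Å (bond order 0.21), O1-C2 at 2.47 Å (0.13).

Do C5-C3 and O1-C2 change together, or one after the other? Along the path C5-C3 changes before O1-C2. At what point is each of the two bonds half changed? C5-C3 is half changed at 44% of the stretch of the path in which the bonds change, and O1-C2 is half changed at 63% of that stretch.

Where, then, does the transition state lie? The transition state comes at 43% of that stretch. How far have the bond changes come there on average? Judged by how far the bond changes have come at the transition state, 37% on average (under 40% early, over 60% late), the transition state is early; the per cent of the stretch says where it lies on the way, which is another measure. Which of C5-C3 and O1-C2 has gone further at that saddle point? C5-C3 is further along than O1-C2 at the transition state.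

How high is that saddle point? The computed climb is a barrier of 17.4 kcal/mol in electronic energy above the complex of the two partners at B3LYP-D3(BJ)/def2-SVP in the gas phase. Beside it stands a barrier of 25.5 kcal/mol in electronic energy above the complex of the two partners at ωB97M-V/def2-TZVP//B3LYP-D3(BJ)/def2-SVP in the gas phase.

Back to C5-C3 and O1-C2: how long are they close to the far side of the stretch? At 96% of the stretch of the path in which the bonds change the electronic energy at B3LYP-D3(BJ)/def2-SVP in the gas phase is 17.3 kcal/mol below the complex of the two partners, with C5-C3 at 1.57 Å (bond order 0.97), O1-C2 at 1.64 Å (0.84).

Careful, though: the point at 96% of that stretch is not the path's end: its energy stands 16.0 kcal/mol above the minimum at the product end of the path. The calculation gives a reaction energy of -33.3 kcal/mol in electronic energy between the minima at the two ends of the path at B3LYP-D3(BJ)/def2-SVP in the gas phase. A basis as small as def2-SVP describes oxidised sulfur poorly. On the same geometries the more reliable ωB97M-V/def2-TZVP gives this step a reaction energy of -29.1 kcal/mol.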